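Before any numbers, I look at what hangs on the reacting atoms. The drawing is `O=[N+]([O-])c1cccc([N:3]=[N+:7]=[N-:9])c1.C[C:2]#[C:6]c1ccoc1>>C[c:2]1[n:3](-c2cccc([N+](=O)[O-])c2)[n:7][n:9][c:6]1-c1ccoc1`. On the left, N3 is the azide nitrogen joined to a benzene ring, and that ring carries a nitro group meta to N3. N7 is the middle nitrogen, with a formal plus charge, and N9 is the outer nitrogen, with a formal minus charge and no other group on it. In the other partner, C2 and C6 are the two carbons of the triple bond. C2 carries a methyl group. C6 carries a furan ring, joined through a ring carbon that has no bond to the ring oxygen. Neither of these two carbons has a hydrogen on it.

As drawn, from left to right, this step is a 1,3-dipolar cycloaddition of an azide to an alkyne.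

On the right, N3-C2 and N9-C6 are the new bonds, and they close a ring. That ring holds three nitrogen atoms and two carbon atoms. Each group stays where it started: the methyl group on C2, the furan ring on C6, the nitrophenyl ring on N3. The formal charges on N7 and N9 are gone in the drawing of the product. The nitro group and the furan ring are drawn alike on both sides, and the reading below stays on the atoms labelled N3, N7, N9, C2 and C6.

What follows is electronic energy at B3LYP-D3(BJ)/def2-SVP in the gas phase, with each barrier counted from the complex of the two partners, wherever nothing else is named. Bond orders are Wiberg bond orders in the IAO basis. The path has a single stage.

Where on the path does the transition state lie? 29% of the stretch of the path in which the bonds change lies before the transition state. Now look at N3-C2 and N9-C6 at that spot: 29% of the way along the stretch of the path in which the bonds change, the electronic energy at B3LYP-D3(BJ)/def2-SVP in the gas phase lies 26.7 kcal/mol above the complex of the two partners; N3-C2 measures 2.31 Å (bond order 0.23), N9-C6 measures 2.11 Å (0.32).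

How high is the climb? It comes out as a 26.7 kcal/mol barrier at B3LYP-D3(BJ)/def2-SVP in the gas phase, in electronic energy, above the complex of the two partners. Beside it stands a 30.2 kcal/mol barrier at ωB97M-V/def2-TZVP//B3LYP-D3(BJ)/def2-SVP in the gas phase, in electronic energy, above the complex of the two partners.

By bond order, is this transition state early or late? The two forming bonds have made 22% of their change in bond order at the transition state, on average: by that measure (under 40% early, over 60% late) it is early; where it lies on the way, in per cent of the stretch, is another measure.

Then back to N3-C2 and N9-C6: 96% of the way along the stretch of the path in which the bonds change, the electronic energy at B3LYP-D3(BJ)/def2-SVP in the gas phase lies 30.5 kcal/mol below the complex of the two partners; N3-C2 measures 1.51 Å (bond order 1.11), N9-C6 measures 1.40 Å (1.22). The point at 96% of that stretch is not the path's end: its energy stands 26.5 kcal/mol above the minimum at the product end of the path. For the step as a whole the calculation finds a reaction energy of -57.0 kcal/mol at B3LYP-D3(BJ)/def2-SVP in the gas phase, in electronic energy, between the minima at the two ends of the path.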